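Put the reaction on the board and read it as the forecaster did: `c1c(/C=C/C(=O)c2ccc(-n3ccnc3)cc2)ccc(c1OC)OC[C:6]#[CH:5].c1cc(C[N:2]=[N+:3]=[N-:4])ccc1F>>c1c(ccc(c1)F)C[n:2]1[n:3][n:4][cH:5][c:6]1COc1c(cc(cc1)/C=C/C(=O)c1ccc(cc1)-n1ccnc1)OC`. The forecaster was given the structures, the changing bonds, the method and the questions, but no number. What was its first thought? The forecaster judged both partners to be essentially unactivated. On what grounds? The forecaster reasoned that the ether oxygen near the triple bond would withdraw only slightly by induction. It reasoned that the chalcone and imidazole parts would lie too far off to act electronically. It assumed that the methylene would separate the fluorobenzyl group from the azide, so that the azide should behave like a simple alkyl azide.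

Now read the drawing for yourself. The substrate ends in a terminal alkyne: C5 carries the hydrogen and C6 carries the methylene of the ether. The fluorobenzyl azide has its benzyl methylene on N2, and N4 is the terminal nitrogen. The new bonds are C5-N4 and C6-N2. The drawing shows a cycloaddition of an azide to a terminal alkyne that gives the 1,5-triazole.

How high should the barrier be? The forecaster reasoned that it should be that of a plain alkyl azide with a propargyl-type alkyne. It reasoned that bending the azide and the alkyne out of their linear shapes would be the main cost. It thought that this orientation would set the benzyl group beside the propargylic methylene and add a small penalty. It assumed that some of that contact would remain at the saddle point.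

And the forming bonds? The forecaster argued that pairing the substituted nitrogen with the substituted carbon should hold C6-N2 back, while C5-N4 should meet no such obstacle and could run slightly ahead. It therefore guessed C6-N2 to be the longer of the two at the saddle point.

Now you can turn to the calculation. Behind geometries and energies stands a neural network potential named OrbMol v2. The potential imitates ωB97M-V with def2-TZVPD. Energies and geometries both include a correction from a small network taught on related steps at the potential's target DFT level. The measure is gas-phase electronic energy, from the partners' complex.

How high is the climb? The computation returns a barrier of 21.3 kcal/mol. The blind guess of 22.0 kcal/mol for the barrier proved 0.7 kcal/mol too high. Across the whole step there is a reaction energy that comes to -71.7 kcal/mol from the first minimum to the last. Just one starting arrangement and conformer of the partners was followed.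

What does the saddle point look like? Bond orders (Wiberg) and charges stem from GFN2-xTB. For the alkyne and the azide, the computed structure has a C5-C6 bond order of 2.58 at the transition state, an N2-N3 bond order of 1.48 and an N3-N4 bond order of 2.06. The forming bonds stand at a C5-N4 bond order of 0.29 and a C6-N2 bond order of 0.25.

What about distances? For scale, the finished ring has C5-N4 of length 1.36 Å at the end of the path and a C6-N2 distance of 1.35 Å in the path's last minimum. Turn back to the saddle point, where the optimised structure shows C5-N4 at 2.12 Å at the saddle point. The guess of 2.13 Å for C5-N4 lay 0.01 Å too long. For the other new bond, the computation yields C6-N2 of length 2.15 Å at the transition state. The guess of 2.21 Å for C6-N2 turned out 0.06 Å too long.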